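`[cH:2]1[c:8](cc2cc(Cl)cnc2n1)[NH:1][C:3]([CH2:7][CH2:6]c1nc(-c2ccc(F)cc2Cl)no1)=[O:4]`

The moving part is the amide link between the carbonyl carbon C3 and the nitrogen N1 in this molecule: `[cH:2]1[c:8](cc2cc(Cl)cnc2n1)[NH:1][C:3]([CH2:7][CH2:6]c1nc(-c2ccc(F)cc2Cl)no1)=[O:4]`. The motion is a turn around the carbon-nitrogen bond of an N-aryl amide. On one side of this axis, N1 carries H1 and the ring carbon C8, which belongs to a fused pair of aromatic rings. Each of those rings holds a ring nitrogen, and the far one bears a chlorine. On the other side, C3 carries O4 and the chain carbon C7. C7 and C6 link the amide to an oxadiazole ring, which in turn bears a phenyl ring with chlorine and fluorine. All energies and structures below have a single origin. The coordinates and energies come from OrbMol v2, a neural network potential.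

The forecaster placed C8 on the oxygen side at the start, the usual extended arrangement of a secondary anilide, with the whole unit almost flat and the ring hydrogen at C2 in weak contact with O4. It reasoned that the electron-poor fused ring drew on the nitrogen lone pair, which left that pair shared between carbonyl and ring and weakened the partial double bond a little against a simple alkyl amide, although a poor ring also made the carbonyl pull harder. At the saddle it pictured the lone pair leaving the pi system of the carbonyl while nitrogen began to pyramidalise, and with nothing around the molecule to stabilise the polar starting form it judged the barrier moderate, and lower than for an alkyl amide, as the pair could still spread partly into the ring. At the end it put H1 on the oxygen side, which turned the ring toward C7, and it reasoned that this clash would force the ring out of the amide plane at the cost of conjugation and the weak contact with O4. The flexible chain carrying the oxadiazole seemed able to relieve some of that strain and perhaps to find mild contacts with the ring, so it set the end only a little above the start. Finally, it had C3-N1 stretching at the saddle as double-bond character disappeared.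

The side of O4 is held by C8 in the form it leaves and by H1 in the form it reaches. The energies of this passage come first. Gas-phase electronic energy is meant, measured from the first minimum, if nothing else is said. The passage costs an 18.4 kcal/mol barrier in electronic energy. The path started from one initial conformer. On the barrier in electronic energy the forecaster offered 16.0 kcal/mol, which is 2.4 kcal/mol too low. The passage also carries a free energy barrier of 16.6 kcal/mol at 298 K (Grimme's treatment of low modes). The profile further holds a barrier of 16.9 kcal/mol in electronic energy for the way back. The step ends 1.5 kcal/mol above its start in electronic energy. In free energy at 298 K the end lies at 1.2 kcal/mol against the start. The guess for end minus start in electronic energy, 3.0 kcal/mol, ended up 1.5 kcal/mol too high.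

The geometry begins at the axis itself. C3-N1 is 1.37 Å in the form it leaves, 1.45 Å in the transition state and 1.37 Å in the form it reaches. For the axis at the saddle point the forecast came to 1.44 Å, 0.01 Å too short. The carbonyl and the nitrogen centre accompany it. C3-O4 is 1.21 Å in the form it leaves, 1.20 Å in the transition state and 1.21 Å in the form it reaches. The sum of the three bond angles at N1 goes from 351° in the form it leaves to about 340° at the transition state and to 357° in the form it reaches. Torsions about the axis then trace the turn. The dihedral angle O4-C3-N1-H1 goes from about 160° in the form it leaves to 61° at the saddle point and to about 10° in the form it reaches. At the saddle point the torsion O4-C3-N1-C8 comes to -67°; it is about 20° in the form it leaves and about 165° in the form it reaches. At the transition state C8 and H1 straddle the carbonyl plane and lean toward O4. Neighbouring bonds join in. A turn about C3-C7 comes with the motion; the torsion O4-C3-C7-C6 goes from about -75° through -6° at the saddle to about -45°. N1-C8 turns as well on the way; the departure from flat about N1-C8 runs from about 45° through about 35° at the saddle point to about 70°. The starting form computed here is thus more twisted than the almost flat unit the forecaster pictured. The path treated here has a fixed scope. Just one of the two paths over the top was followed. One reference method stands behind the energies above. The potential aims to copy ωB97M-V/def2-TZVPD.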